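The forecaster thought first of the double bond of the second molecule as a hard place to reach. The reaction as drawn is `N#Cc1ccc([N:7]=[N+:1]=[N-:8])cc1.C[C:9]1=[C:2](C)C(=O)OC1=O>>C[C@:9]12C(=O)OC(=O)[C@@:2]1(C)[N:8]=[N:1][N:7]2c1ccc(C#N)cc1`. As drawn, from left to right, this step is a 1,3-dipolar cycloaddition of an azide to an alkene. Partner A is `N#Cc1ccc([N:7]=[N+:1]=[N-:8])cc1`, which bears N1, N7 and N8, and partner B is `C[C:9]1=[C:2](C)C(=O)OC1=O`, which bears C2 and C9.

Reading the drawing, N7 carries the aryl ring with its cyano group, N8 is the open end of the azide, and N1 stands between them. Partner B is a five-membered ring made of C2, C9, two carbonyl carbons and a ring oxygen. C2 and C9 are joined by the double bond, and each of them carries a methyl group and a carbonyl group. Two bonds form, N7-C9 and N8-C2. They close a new five-membered ring of N7, N1, N8, C2 and C9, and C9-C2 drops to a single bond, as does N7-N1.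

The forecaster mistook N8 for the nucleophilic end, which in an azide is the substituted nitrogen, here N7. It reasoned that the two carbonyl groups would make the alkene carbons electrophilic. The forecaster thought that the cyano group would dull the nucleophilic character of the azide somewhat. It argued that the methyl and carbonyl groups on both carbons would be the more serious obstacle. The azide would have to push against them while the carbons pyramidalize. The forecaster reasoned that the linear azide would also have to bend. The forecaster inferred a figure for the barrier from these obstacles. The forecaster expected N8-C2 to be the shorter partial bond, and it reasoned that N8 would reach C2 ahead of N7 reaching C9. The forecaster judged the transition state to be central because both partial bonds would still be long and the alkene only partly pyramidalized.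

Now to the calculation, starting with the overall shape of the path. Along the path the bonds change in one stage. The saddle point between the two ends has a single imaginary frequency of 383i cm-1.

Take the bond from the aryl-bearing nitrogen to its carbon. The optimised saddle point has N7-C9 at 2.10 Å at the transition state. The forecast of 2.25 Å for N7-C9 is 0.15 Å longer than the calculated value and counts as a hit.

At the open end of the azide, the same structure has N8-C2 at 2.03 Å. The forecast of 2.05 Å for N8-C2 is 0.02 Å longer than the calculated value and counts as a hit.

The motion at the saddle point divides between this pair: N7-C9 makes up 36% of the stretching of the two forming bonds in the imaginary mode, and N8-C2 makes up 64% of the stretching of the two forming bonds in the imaginary mode. In the finished ring the calculation has N7-C9 at 1.48 Å at the product end of the path and N8-C2 at 1.49 Å.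

Distances are one way to judge how far the ring has closed, and bond orders are another. Here by bond order is meant the Wiberg bond order in the IAO basis, by charge the IAO charge, at B3LYP-D3(BJ)/def2-SVP. The two new bonds carry a bond order of 0.35 for N7-C9 at the transition state and a bond order of 0.42 for N8-C2. For the bonds that were present in the partners, the saddle point has a bond order of 1.33 for C9-C2, a bond order of 1.36 for N7-N1 and a bond order of 2.06 for N1-N8. Counted over the path, N7-C9 stands at 38% of its change in bond order, and N8-C2 stands at 44% of its change in bond order. On average the two forming bonds stand at 41% of their change in bond order, and the calculation adds a synchronicity of 0.92 at the transition state. The blind forecast that the transition state would be central holds: the saddle point is central.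

That leaves the energy, the question the forecaster's obstacles led to. For what comes now, here the level is ωB97M-V/def2-TZVP//B3LYP-D3(BJ)/def2-SVP in the gas phase, energies are told in electronic energy with zero-point energy and a barrier is measured from the complex of the two partners, save where something else is named. Among the frontier orbitals of the two partners, the gap from the HOMO of partner B to the LUMO of partner A at B3LYP-D3(BJ)/def2-SVP, 5.9 eV, is larger than the gap from the HOMO of partner A to the LUMO of partner B at B3LYP-D3(BJ)/def2-SVP, 4.1 eV. As for the cost of getting the two molecules into shape, the electronic distortion energy of partner A at B3LYP-D3(BJ)/def2-SVP in the gas phase, 25.7 kcal/mol, is larger than that of partner B, 12.6 kcal/mol. For the whole ring closure, the calculation has a reaction energy of -10.4 kcal/mol in electronic energy with zero-point energy between the minima at the two ends of the path at ωB97M-V/def2-TZVP//B3LYP-D3(BJ)/def2-SVP in the gas phase.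

The height of the pass remains, taken on the same geometries with several methods. One set of structures, the saddle point and the minima on both sides as optimised at B3LYP-D3(BJ)/def2-SVP, gives a barrier in electronic energy with zero-point energy above the complex of the two partners in the gas phase of 24.3 kcal/mol at B3LYP-D3(BJ)/def2-SVP, 23.0 kcal/mol at B3LYP-D3(BJ)/6-31G(d), 27.7 kcal/mol at M06-2X/6-311+G(d,p), 30.7 kcal/mol at ωB97X-D/def2-TZVP and 27.7 kcal/mol at ωB97M-V/def2-TZVP. The blind forecast of 24.0 kcal/mol for the barrier in electronic energy with zero-point energy above the complex of the two partners at ωB97M-V/def2-TZVP//B3LYP-D3(BJ)/def2-SVP in the gas phase lies 3.7 kcal/mol under the calculated value.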